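Which atoms of these two molecules end up joined to each other, and what sits on them?

Start with the groups at the reacting atoms, and read them off the reaction as drawn: `CC(=O)[N-:2]/[N+:1](C)=[N:8]/C.CS[C:5]#[C:6]C>>CS[C:5]1=[C:6](C)[N:2](C(C)=O)[N:1](C)[N:8]1C`.

As drawn, from left to right, this step is a 1,3-dipolar cycloaddition of an azimine to an alkyne.

The azimine `CC(=O)[N-:2]/[N+:1](C)=[N:8]/C` is a chain of three nitrogens. N2 at one end bears an acetyl group and a formal negative charge. N1 in the middle bears a methyl group and a formal positive charge. N8 at the other end bears a methyl group and is joined to N1 by a double bond. The alkyne `CS[C:5]#[C:6]C` has a triple bond between C5 and C6. C5 bears a methylthio group, attached through sulfur, and C6 bears a methyl group.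

The product side holds one molecule, `CS[C:5]1=[C:6](C)[N:2](C(C)=O)[N:1](C)[N:8]1C`, with a ring of five atoms: C5, C6, N2, N1 and N8. Two bonds are new: N8-C5 joins the methylated end nitrogen to the sulfur-bearing carbon, and N2-C6 joins the acetylated nitrogen to the methylated carbon. As drawn, no bond is gone outright. N8-N1 drops to a single bond, and C5-C6, a triple bond in the alkyne, is a double bond in the ring. The product carries formal charges on none of its atoms.

Each reaction energy is taken between the separate, relaxed molecules of the two sides; one set of geometries, optimised at B3LYP-D3(BJ)/def2-SVP, serves both levels; all energies are electronic energies in the gas phase. This step's reaction energy reads -68.9 kcal/mol at B3LYP-D3(BJ)/def2-SVP and -57.9 kcal/mol at B3LYP-D3(BJ)/def2-TZVP; the shift is +11.0 kcal/mol. In this class, with 413 steps counted, the median shift is +9.5 kcal/mol and eight of ten fall between +7.8 kcal/mol and +11.4 kcal/mol; this step is among those counted and lies inside that span. As to a further step of the class, the class's rule gives that step's reaction energy at B3LYP-D3(BJ)/def2-TZVP as the one at B3LYP-D3(BJ)/def2-SVP plus 9.5 kcal/mol, give or take 1.9 kcal/mol, as far as that span reaches from the median; what the margin covers is the shift's spread among the counted steps, not the error of either level. This step by the rule: -68.9 kcal/mol plus 9.5 kcal/mol comes to -59.4 kcal/mol; at B3LYP-D3(BJ)/def2-TZVP the calculation gives -57.9 kcal/mol; the difference, 1.5 kcal/mol, is inside the margin.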